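`CCC[C:4]1=[C:1](C)[CH2:7][N:9]=[N:6][CH2:3]1>>CCC[C:4]([C:1](C)=[CH2:7])=[CH2:3].[N:9]#[N:6]`

`CCOC(=O)[C:4]1=[C:1](C)[CH2:7][N:9]=[N:6][CH2:3]1>>CCOC(=O)[C:4]([C:1](C)=[CH2:7])=[CH2:3].[N:9]#[N:6]`

Taken from left to right as drawn, each of the two reactions is a retro-Diels-Alder loss of dinitrogen from a 3,6-dihydropyridazine to a diene.

One group separates the two structures: the propyl member has a propyl group on C4, and the ethoxycarbonyl member has an ethoxycarbonyl group on that same carbon. On the left-hand side of each reaction stands a single molecule, a six-membered ring that runs C4, C1, C7, N9, N6, C3 and back to C4, with one double bond in C1-C4 and another in N6-N9. On the right-hand side stand two molecules: an open-chain diene, which carries the changed group, and dinitrogen. The same bonds change in both reactions. C7-N9 breaks and C3-N6 breaks. N6-N9 becomes the triple bond of dinitrogen. C7-C1 rises to a double bond, and C4-C3 rises to a double bond. C7 and C3 are now the two methylene ends of the diene. C1-C4 drops to a single bond. The changed group sits on an atom whose bonds change, on both sides: on the left it is on ring carbon C4, bonded to C3 and C1; on the right it is on C4 of the diene, which has its new double bond to C3 and its single bond to C1.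

For both members the reaction energy is taken between the separate, relaxed molecules of the two sides, right-hand side less left-hand side; two reaction energies within 1.0 kcal/mol of each other are too close to call; otherwise the more negative one is named as the lower; only the level changes; the reaction energies stay electronic and in the gas phase; reactants and products keep the structures optimised at B3LYP-D3(BJ)/def2-SVP, at whichever level their energy is computed.

The propyl member's reaction energy at M06-2X/def2-TZVP amounts to -36.1 kcal/mol, the ethoxycarbonyl member's to -33.1 kcal/mol; the two differ by 3.0 kcal/mol, with the propyl member the lower.

For the reaction energy at ωB97M-V/def2-TZVP the calculation returns -35.1 kcal/mol for the propyl member and -31.8 kcal/mol for the ethoxycarbonyl member: the propyl member is lower in reaction energy by 3.3 kcal/mol.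

The difference, the ethoxycarbonyl member's reaction energy less the propyl member's, is itself a reaction energy: that of a formal exchange, the ethoxycarbonyl member's reaction run forwards and the propyl member's run backwards.

On going from M06-2X/def2-TZVP to ωB97M-V/def2-TZVP the reaction energy of the propyl member shifts by +1.0 kcal/mol, the one of the ethoxycarbonyl member by +1.3 kcal/mol; the difference was +3.0 kcal/mol and becomes +3.3 kcal/mol: a change of 0.3 kcal/mol.

For this class the count runs over 315 pairs, which draw on 253 reactions: this change of level shifts a reaction energy by 1.2 kcal/mol and the difference within a pair by 0.3 kcal/mol, median sizes; in eight pairs out of ten the difference changes by at most 0.6 kcal/mol; of 227 pairs with a lower member at M06-2X/def2-TZVP, that member is still the lower at ωB97M-V/def2-TZVP in 211, the other one in none, and the call is too close in 16; the pairs counted for the class include this pair.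

If a pair is a new one of this class, carry the difference at M06-2X/def2-TZVP over unchanged; eight times out of ten the difference at ωB97M-V/def2-TZVP lies within 0.6 kcal/mol of that; the ranking is kept in 211 of 227 ranked pairs; a difference changes by 0.3 kcal/mol in the median, a reaction energy on its own shifts by 1.2 kcal/mol: at least twice as much; the 0.6 kcal/mol reflects how the differences scatter, not how accurate either level is.

This pair's own difference changes by 0.3 kcal/mol between the two settings, within the rule's 0.6 kcal/mol; and the propyl member keeps the lower reaction energy from M06-2X/def2-TZVP to ωB97M-V/def2-TZVP.

How often such an estimate holds was counted on some computed cases of the class; for further cases it may hold less often.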